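Which groups sit on and next to the reacting atoms of `C[C:7](=[O:3])/[CH:9]=[CH:8]\[O:1][SiH2:2]c1c(F)c(F)c(F)c(F)c1F>>C/[C:7]([O:3][SiH2:2]c1c(F)c(F)c(F)c(F)c1F)=[CH:9]/[CH:8]=[O:1]`? Si2 bears two hydrogens and a pentafluorophenyl ring, and it is bonded to O1. C8 carries O1 and one hydrogen, C9 carries one hydrogen, and C7 carries a methyl group and the carbonyl oxygen O3.

As drawn, from left to right, this step is a 1,5-shift of a silyl group between the two oxygens of a silyl enol ether of a 1,3-dicarbonyl compound.

How are the two oxygens linked in the reactant, `C[C:7](=[O:3])/[CH:9]=[CH:8]\[O:1][SiH2:2]c1c(F)c(F)c(F)c(F)c1F`? Three carbons stand between them, in the chain O1, C8, C9, C7, O3. C8 and C9 share a carbon-carbon double bond, C7 and O3 share the carbonyl double bond, and C7-C9 is drawn as a single bond. As drawn, C7 and O1 stand cis across the double bond between C9 and C8.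

Which bonds change? One bond forms and one breaks: O3-Si2 forms and O1-Si2 breaks. Four bonds of the chain change order. C7-C9 rises to a double bond, C9-C8 drops to a single bond, C8-O1 rises to a double bond, and O3-C7 drops to a single bond.

What keeps its bonds? The methyl group on C7, the hydrogens on C8 and C9, the two hydrogens on Si2 and the pentafluorophenyl ring with its five fluorines all do.

What is new in the product, `C/[C:7](=[CH:9]/[CH:8]=[O:1])[O:3][SiH2:2]c1c(F)c(F)c(F)c(F)c1F`? The silyl group now stands on O3, and C8 now bears the aldehyde oxygen O1. As drawn, O3 and C8 stand cis across the new double bond C7-C9.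

Geometries from B3LYP-D3(BJ)/def2-SVP; on them electronic energies in the gas phase, barriers from the reactant at its lowest located minimum. From B3LYP-D3(BJ)/def2-SVP to B3LYP-D3(BJ)/def2-TZVP this step's barrier goes from 4.2 kcal/mol to 4.6 kcal/mol: by +0.4 kcal/mol. Over 96 steps of the class, computed alike, that change has a median of +0.7 kcal/mol; its middle eight tenths run from +0.2 kcal/mol to +1.4 kcal/mol: this step lies inside that span. Add the class's median to a barrier at B3LYP-D3(BJ)/def2-SVP: in eight of ten or more of these steps the sum lay within 0.7 kcal/mol of the barrier at B3LYP-D3(BJ)/def2-TZVP; on a next step of the class allow for as much. This step's own sum, 4.9 kcal/mol, misses its barrier at B3LYP-D3(BJ)/def2-TZVP by 0.3 kcal/mol: within the allowance; with nothing added the two barriers lie 0.4 kcal/mol apart; this step is itself among the 96 steps counted.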